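Student: When these two acids meet, what becomes of the two hydrogens on oxygen, and how high is the pass between the two ends?

Tutor: Start with the step as drawn: `O=C(C[C:8](=[O:4])[OH:5])C(F)(F)F.[O:2]=[CH:9][OH:7]>>O=C(C[C:8]([OH:4])=[O:5])C(F)(F)F.[OH:2][CH:9]=[O:7]`. In the first acid, C8 bears O4 as a carbonyl oxygen and O5 with H5 on it. A methylene group joins C8 to a ketone carbon, and that carbon carries the trifluoromethyl group. In formic acid, C9 carries one hydrogen, O2 as its carbonyl oxygen and O7 with H7 on it.

Now read across the arrow. H5-O2 and O4-H7 form, while H5-O5 and H7-O7 break. In the drawing, C8-O4 drops to a single bond and O5-C8 rises to a double bond. Likewise, O2-C9 drops to a single bond and C9-O7 rises to a double bond.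

The step drawn here, read from left to right, is a tautomerisation by a 1,3-proton shift over a carboxylic acid.

Before any numbers, consider what the structures led a forecaster to think. From the drawing one would expect an easy shuttle, with two protons sliding in a correlated way and a heavy-atom framework that would scarcely move. The forecaster reasoned that the trifluoromethyl group and the ketone would make H5 the more acidic proton. The forecaster expected H5-O5 to lengthen first, and H7-O7 should then follow. The forecaster reasoned that the two ends would be close in energy, so the transition state should be central. The forecaster expected one continuous stage through one saddle.

Now to the calculation. Barriers are counted from the complex of the two partners; the geometries were optimised in that medium too; unless something else is named they are given in electronic energy, in a conductor-like polarizable continuum model of water, at B3LYP-D3(BJ)/ma-def2-SVP (with p functions on hydrogen). Also, by bond order is meant the Wiberg bond order in the IAO basis, by charge the IAO charge.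

Look at the four bonds around H5 and H7. 5% into the stretch of the path in which the bonds change, the electronic energy at B3LYP-D3(BJ)/ma-def2-SVP (with p functions on hydrogen) in a conductor-like polarizable continuum model of water stands at 0.6 kcal/mol above the complex of the two partners; H5-O2 is 1.52 Å long (bond order 0.20), O4-H7 is 1.54 Å long (0.19), H5-O5 is 1.02 Å long (0.65), H7-O7 is 1.02 Å long (0.66).

Where does the transition state lie? The transition state lies at 50% of the stretch of the path in which the bonds change. The blind forecast that the transition state would be central holds: judged by how far the bond changes have come, the transition state is central.

And how high is the pass? The calculation finds a 5.4 kcal/mol barrier in electronic energy above the complex of the two partners at B3LYP-D3(BJ)/ma-def2-SVP (with p functions on hydrogen) in a conductor-like polarizable continuum model of water. Beside it stands a 6.2 kcal/mol barrier in electronic energy above the complex of the two partners at ωB97M-V/def2-TZVP//B3LYP-D3(BJ)/ma-def2-SVP (with p functions on hydrogen) in a conductor-like polarizable continuum model of water. On the height of the pass, the blind forecast of 5.0 kcal/mol for the barrier in electronic energy above the complex of the two partners at B3LYP-D3(BJ)/ma-def2-SVP (with p functions on hydrogen) in a conductor-like polarizable continuum model of water was 0.4 kcal/mol too low, which counts as a hit.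

How do H5-O5 and H7-O7 compare along the path? H5-O5 is half changed at 47% of the stretch of the path in which the bonds change, and H7-O7 is half changed at 54% of that stretch. At the transition state, H5-O5 is further along than H7-O7. As for the sequence of these two bonds, the blind forecast that H5-O5 would change before H7-O7 along the path has the numbers leaning in its favour: they put H5-O5 ahead, though not by enough on every measure for a firm call.

The forecast that the path would run in one stage holds: the path has a single stage.

On the other side of the pass, look again at H5-O2 and O4-H7. 75% into the stretch of the path in which the bonds change, the electronic energy at B3LYP-D3(BJ)/ma-def2-SVP (with p functions on hydrogen) in a conductor-like polarizable continuum model of water stands at 1.7 kcal/mol above the complex of the two partners; H5-O2 is 1.03 Å long (bond order 0.63), O4-H7 is 1.04 Å long (0.62), H5-O5 is 1.46 Å long (0.22), H7-O7 is 1.45 Å long (0.24). For the step as a whole, the calculation finds a reaction energy of -0.1 kcal/mol in electronic energy between the minima at the two ends of the path at B3LYP-D3(BJ)/ma-def2-SVP (with p functions on hydrogen) in a conductor-like polarizable continuum model of water.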